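One bond is made and one is broken in `C[SiH:6](C)[C@@H:2]1[CH:5]=[CH:4][CH:8]=[C:1]1Br>>C[SiH:6](C)[C@:1]1(Br)[CH:2]=[CH:5][CH:4]=[CH:8]1`: Si6-C1 forms and Si6-C2 breaks. Everything else is a reshuffle of the double bonds in the ring. Start with the left-hand structure and walk round it. It is a five-membered carbon ring, a cyclopentadiene, and C2 is its one saturated carbon. C2 carries a hydrogen and the dimethylsilyl group, attached through Si6. From C2 the ring runs to C5, then C4, then C8, then C1, and C1 closes back onto C2. The double bonds as drawn lie between C5 and C4 and between C8 and C1, with a single bond between C4 and C8. C1 holds the bromine, which puts the halogen on the alkene carbon right next to the silyl-bearing carbon.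

Now the right-hand structure. The ring is still five carbons, but the saturated position is now C1, which holds both the bromine and Si6. C2 has kept its hydrogen and has lost the silicon, so it is an alkene carbon. The silyl group has gone one ring position over, from C2 to its neighbour C1, and no atom has left the molecule: the two structures are isomers. The double bonds have to answer to that. C2-C5 rises to a double bond and C8-C4 rises to a double bond, while C1-C8 drops to a single bond and C4-C5 drops to a single bond. The question for a synthetic chemist is plain: how high is the barrier to this hop of Si6 from C2 to C1?

No structure was relaxed in a solvent: each number there rests on single points at the gas-phase geometries and is set against the gas phase; energies are electronic, at B3LYP-D3(BJ)/def2-SVP, the barrier counted from the minimum at the reactant end of the path; 0.5 kcal/mol or less counts as about the same. For the hop of Si6 from C2 to C1 the calculation finds a barrier of 16.7 kcal/mol in the gas phase. In the conductor-like model acetonitrile leaves the barrier unchanged to the tenth of a kcal/mol and toluene leaves it unchanged to the tenth of a kcal/mol: both count as about the same as in the gas phase. Si6 keeps its two methyl groups and its hydrogen on both sides of the arrow. In SMD acetonitrile lowers the barrier by 0.1 kcal/mol and toluene lowers it by 0.1 kcal/mol: both count as about the same as in the gas phase. C1 holds its bromine on both sides of the arrow. The conductor-like model and SMD lie within 0.5 kcal/mol of each other in the barrier, for each solvent. By charge is meant the IAO charge. The labelled atoms are, as drawn, Si6 and the ring carbons C1, C2, C4, C5 and C8: Si6-C1 forms, Si6-C2 breaks, C2-C5 and C8-C4 rise to double bonds, and C1-C8 and C4-C5 drop to single bonds. At the transition state the labelled atoms bear about as much charge, signs aside, as at the reactant end of the path. In every 100 steps computed alike whose labelled atoms bear about as much charge, signs aside, at the transition state, acetonitrile in the conductor-like model lowers the barrier in 48, raises it in 17 and leaves it about the same in 35: this step belongs to the 35 with about the same barrier; in SMD acetonitrile leaves this step's barrier about the same.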